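`[CoH:5]<-1(<-[C-]#[O+])(<-[C-]#[O+])(<-[CH:3](=[CH2:4]1)CN(CCN1CCN(CC1)C)[C@@H](c1ccc(OC)cc1)C)<-[P:1](C)(C)C`

The organic partner is a tertiary allylic amine, held side-on on cobalt through its alkene C3-C4; C3 carries the aminomethyl arm, whose nitrogen bears a methoxyphenylethyl group and an ethyl chain ending in a methylpiperazine ring: `[CoH:5]<-1(<-[C-]#[O+])(<-[C-]#[O+])(<-[CH:3](=[CH2:4]1)CN(CCN1CCN(CC1)C)[C@@H](c1ccc(OC)cc1)C)<-[P:1](C)(C)C>>[Co:5](<-[C-]#[O+])(<-[P:1](C)(C)C)([C@@H:3](CN([C@@H](c1ccc(cc1)OC)C)CCN1CCN(CC1)C)[CH3:4])<-[C-]#[O+]`. As drawn, the step is an insertion of an alkene into a cobalt-hydrogen bond that gives the branched alkyl. At the start Co5 bears trimethylphosphine and two carbon monoxide ligands, and the hydrogen H5 sits on the metal as well. The coordinates and energies were produced by OrbMol v2, a neural network potential; OrbMol v2 aims to copy ωB97M-V/def2-TZVPD, and a small network trained at that level on similar steps corrected both geometries and energies. All three points were treated as singlets, one arrangement of the ligands was computed. No other reactive group of the molecule was tested.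

The forecaster had the structures, the type of step, the method and a remark on the start, and no number. The forecaster read the metal as an electron-rich centre whose hydrogen H5, held opposite the strongly donating phosphine, was hydridic, and it judged that the carbonyls, by drawing back-donation away, held the alkene less tightly. It reasoned that the alkene had to turn before C4 could reach H5, and it expected this turn, with its loss of back-bonding, to set much of the cost. It expected the hydrogen then to slide onto C4, the unsubstituted end, while C3 tightened onto Co5, and it judged that the branched alkyl pressed on the phosphine and carbonyls enough to add to an otherwise easy migration. It reasoned that the new bonds roughly offset the lost coordination, and it placed the step near thermoneutral and somewhat downhill, with the alkyl rescued by an agostic contact. At the saddle point it expected the hydrogen to stay attached to the metal during an early transfer, with Co5-H5 only modestly stretched and C4-H5 still long.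

The energies come first in the answer. Barriers count from the starting form, in gas-phase electronic energy. The step requires a climb of 8.1 kcal/mol to the saddle point. A single starting conformer stands behind the barrier. The second minimum sits 1.8 kcal/mol above the first, leaving 6.3 kcal/mol for the reverse step. The electronic energies contain no zero-point energy, and a hydrogen moves in this step.

The geometry comes next. At the start the alkene lies across the line from Co5 to H5, so its turn is part of the climb. At the start P1 stands opposite H5 on Co5, and at the end it stands beside H5. C4-H5 forms while Co5-H5 and Co5-C4 turn into an agostic contact. C4-H5 is 1.64 Å at the transition state and 1.17 Å in the second minimum. In the first minimum Co5-H5 is 1.46 Å, at the transition state 1.49 Å, in the second minimum 1.75 Å. Co5-C4 moves from 2.06 Å through 2.10 Å in the transition state to 2.20 Å. At the end H5 and C4 are held by Co5 in an agostic contact, which the drawing leaves out. At the transition state C3-C4 stands at 1.41 Å; it is 1.39 Å in the first minimum and 1.50 Å in the second minimum. Co5-C3 moves from 2.06 Å in the transition state to 1.96 Å in the second minimum. Co5-P1 is 2.22 Å in the first minimum, 2.17 Å at the saddle and 2.17 Å in the second minimum. The angle C3-Co5-H5 is 88° at the saddle point. Only this one step of the cycle was computed.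

The verdicts on the forecast close the answer. The guess for the barrier, 11.0 kcal/mol, proved 2.9 kcal/mol too high. On the end minus the start the forecaster gave -1.0 kcal/mol, which is 2.8 kcal/mol too low. On C4-H5 at the transition state the forecaster named 1.75 Å, which is 0.11 Å too long. On Co5-H5 at the saddle point the forecaster said 1.50 Å, which is 0.01 Å too long. The calculation did not choose which carbon ends on cobalt; the drawing set it.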